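`C[C@:6]1([CH:7]=O)[CH:4]=[CH:9][CH:2]=[C:8]1Oc1ccccc1>>C[C:6]1=[C:8](Oc2ccccc2)[CH:2]=[CH:9][C@@H:4]1[CH:7]=O`

`C[C@@:6]1([CH:7]=O)[CH:4]=[CH:9][CH:2]=[C:8]1C1CCCC1>>C[C:6]1=[C:8](C2CCCC2)[CH:2]=[CH:9][C@H:4]1[CH:7]=O`

One class holds both reactions shown: taken from left to right as drawn, either one is a [1,5]-sigmatropic shift of an acyl group around a cyclopentadiene ring.

Same in both reactions, the phenoxy member and the cyclopentyl member: a five-membered carbon ring, running C6, C4, C9, C2, C8 and back to C6, with a methyl group on C6 and a formyl group whose carbon is C7. On the left-hand side, C6 carries the methyl group and C7, and C4 carries a hydrogen. On the right-hand side, C7 stands on C4 beside that hydrogen, and C6 has the methyl group as its one substituent. So the new bond is C7-C4, and C7-C6 breaks. Inside the ring, C6-C8 rises to a double bond and C9-C2 rises to a double bond, while C4-C9 drops to a single bond and C2-C8 drops to a single bond.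

The one group that is changed sits on C8. The phenoxy member has a phenoxy group there, attached through its oxygen, and the cyclopentyl member has a cyclopentyl ring, attached through one of its carbons. C8 is itself a ring atom whose bonds change, so on each side the group stands directly on such an atom. On the left-hand side, C8 is next to C6, the carbon holding C7. On the right-hand side, C8 is still next to C6, and C4, now holding C7, is one atom further off.

For both members the reaction energy is taken between the reactant and the product, each at its lowest located minimum, right-hand side less left-hand side; only the level changes; the reaction energies stay electronic and in the gas phase; lower means more negative or less positive, and a lower member is named only where the two differ by more than 1.0 kcal/mol; at neither level is a structure relaxed again: reactants and products stand as optimised at B3LYP-D3(BJ)/def2-SVP.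

At B3LYP-D3(BJ)/def2-SVP the phenoxy member shows a reaction energy of -1.4 kcal/mol, the cyclopentyl member one of 0.1 kcal/mol; the phenoxy member's reaction energy is the lower of the two, by 1.5 kcal/mol.

Taken at ωB97M-V/def2-TZVP, the reaction energy is -1.1 kcal/mol in the phenoxy member's case and -0.1 kcal/mol in the cyclopentyl member's: a difference of 1.0 kcal/mol, too close to call.

On paper, the cyclopentyl member's reaction forwards and the phenoxy member's backwards add up to an exchange, whose energy is the cyclopentyl member's reaction energy less the phenoxy member's.

The step from B3LYP-D3(BJ)/def2-SVP to ωB97M-V/def2-TZVP changes the reaction energy of the phenoxy member by +0.3 kcal/mol and that of the cyclopentyl member by -0.2 kcal/mol; that takes the difference from +1.5 kcal/mol to +1.0 kcal/mol: a change of 0.5 kcal/mol.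

For this class the count runs over 155 pairs, which draw on 129 reactions: the median sizes are 0.6 kcal/mol for the shift of a reaction energy and 0.3 kcal/mol for the change of a difference; in eight pairs out of ten the change stays at 0.7 kcal/mol or less; for the 78 pairs that can be ranked at B3LYP-D3(BJ)/def2-SVP, the ranking at ωB97M-V/def2-TZVP is the same in 60, reversed in none and too close to call in 18; this pair is part of that count.

In the case of one more pair from this class, carry the difference at B3LYP-D3(BJ)/def2-SVP over unchanged; eight times out of ten the difference at ωB97M-V/def2-TZVP lies within 0.7 kcal/mol of that; of the 78 ranked pairs the ranking survives in 60; single reaction energies are shifted at least twice as much, 0.6 kcal/mol against 0.3 kcal/mol in the median; whether either level is right in itself, these counts do not say.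

This pair: a change of 0.5 kcal/mol in the difference, within the 0.7 kcal/mol that covers eight pairs in ten; the phenoxy member lies lower at B3LYP-D3(BJ)/def2-SVP, while at ωB97M-V/def2-TZVP no lower member can be named.

How often such an estimate holds was counted on some computed cases of the class; for further cases it may hold less often.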